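When somebody quotes "the barrier" of a step, which number is that?

Let us take one step and start from its structures: `CC(=O)[CH:4]=[N+:7]=[N-:8].C/[CH:6]=[N:5]/c1ccc(F)cc1>>CC(=O)[C@H:4]1[N:7]=[N:8][N:5](c2ccc(F)cc2)[C@H:6]1C`. On the left, C4 carries an acetyl group and one hydrogen, and it is bonded to N7, which is bonded to the terminal N8. The formal charges sit on N7, positive, and N8, negative. In the partner, C6 carries a methyl group and one hydrogen and is double-bonded to N5, and N5 carries a fluorophenyl ring. On the right, each group stays where it was: the acetyl group on C4, the methyl group on C6, the ring on N5.

The step drawn here, read from left to right, is a 1,3-dipolar cycloaddition of a diazo compound to an imine.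

Reading across the arrow, C4-C6 forms and N8-N5 forms, so C4, N7, N8, N5 and C6 close into a ring of five atoms. C4-N7 drops to a single bond, and C6-N5 drops to a single bond too.

Between the two sides lies a saddle point, and that is one structure. How high does it lie above the two separated molecules? Is that height a single number, or does it depend on the kind of energy we read? And where does the step end?

We need a convention first: unless the sentence names something else, read every energy as electronic energy at ωB97M-V/def2-TZVP on geometries from B3LYP-D3(BJ)/def2-SVP in the gas phase and every barrier as measured from the separated molecules. Begin with the bare electronic energy, where the step has a barrier of 22.0 kcal/mol in electronic energy above the separated molecules at ωB97M-V/def2-TZVP//B3LYP-D3(BJ)/def2-SVP in the gas phase. Each further kind of energy keeps the same saddle point and the same separated molecules, and it changes what is counted at those points.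

Count the zero-point energy, and the step has a barrier of 23.3 kcal/mol in electronic energy with zero-point energy above the separated molecules at ωB97M-V/def2-TZVP//B3LYP-D3(BJ)/def2-SVP in the gas phase.

The enthalpy of activation is the heat content of the saddle point minus that of the separated molecules, with zero-point and thermal motion counted in. For this step the calculation finds a barrier of 22.7 kcal/mol in enthalpy above the separated molecules at ωB97M-V/def2-TZVP//B3LYP-D3(BJ)/def2-SVP in the gas phase. At B3LYP-D3(BJ)/def2-SVP in the gas phase, enthalpy in place of electronic energy moves the barrier, counted from the separated molecules, by 0.7 kcal/mol: the two values count as about the same.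

Free energy is the next kind, and two settings enter with it: the treatment of the low modes and the standard state. With harmonic modes, the step has a barrier of 36.5 kcal/mol in free energy (harmonic, 1 atm) above the separated molecules at ωB97M-V/def2-TZVP//B3LYP-D3(BJ)/def2-SVP in the gas phase. At B3LYP-D3(BJ)/def2-SVP in the gas phase, free energy (harmonic, 1 atm) in place of electronic energy raises the barrier, counted from the separated molecules, by 14.5 kcal/mol. Treat the low modes after Grimme, and the step has a barrier of 37.5 kcal/mol in free energy (low modes after Grimme, 1 atm) above the separated molecules at ωB97M-V/def2-TZVP//B3LYP-D3(BJ)/def2-SVP in the gas phase.

Now take the other standard state. The harmonic treatment gives a barrier of 34.6 kcal/mol in free energy (harmonic, 1 M) above the separated molecules at ωB97M-V/def2-TZVP//B3LYP-D3(BJ)/def2-SVP in the gas phase. The treatment after Grimme gives a barrier of 35.6 kcal/mol in free energy (low modes after Grimme, 1 M) above the separated molecules at ωB97M-V/def2-TZVP//B3LYP-D3(BJ)/def2-SVP in the gas phase.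

All of these values belong to the same saddle point. Where, then, does the step lead?

The step has a reaction energy of -12.5 kcal/mol in electronic energy between the minima at the two ends of the path at ωB97M-V/def2-TZVP//B3LYP-D3(BJ)/def2-SVP in the gas phase. The same path has a reaction energy of -8.0 kcal/mol in electronic energy between the minima at the two ends of the path at B3LYP-D3(BJ)/def2-SVP in the gas phase.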